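A: Which bonds have to be made, and which are lost, in `FC(F)(F)c1cccc([N:8]=[N+:9]=[N-:2])c1.CS(=O)(=O)[C:4]#[N:7]>>CS(=O)(=O)[c:4]1[n:8](-c2cccc(C(F)(F)F)c2)[n:9][n:2][n:7]1`?

B: N8-C4 and N2-N7 have to be made, and no bond between labelled atoms is drawn as lost. The step drawn here, read from left to right, is a 1,3-dipolar cycloaddition of an organic azide to a cyano group. Take the left side one molecule at a time. One molecule is an aryl azide, `[N-:2]=[N+:9]=[N:8]c1cccc(C(F)(F)F)c1`. Its chain of three nitrogens runs N8, N9, N2: N8 is bonded to the aryl group, N9 is the middle atom with a formal positive charge, and N2 is the terminal atom with a formal negative charge. The aryl group is a six-membered carbon ring bearing a trifluoromethyl group, and one ring carbon lies between the carbon bearing that group and the carbon bonded to the azide. The other molecule is methanesulfonyl cyanide, `CS(=O)(=O)[C:4]#[N:7]`. Its C4 is triply bonded to the terminal atom N7 and singly bonded to a sulfur that bears two oxygens and a methyl group. The right side holds one molecule, a tetrazole, `CS(=O)(=O)[c:4]1[n:7][n:2][n:9][n:8]1-c1cccc(C(F)(F)F)c1`. It has a five-membered ring of one carbon and four nitrogens, and it carries no formal charge. Round that ring the atoms run C4, N8, N9, N2, N7 and back to C4. N8-C4 links the nitrogen bearing the aryl group to the carbon bearing the methylsulfonyl group. N2-N7 links two nitrogens that bear no substituent. C4-N7, triple on the left, and N9-N2, double on the left, are both ring bonds on the right.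

Each reaction energy is taken between the separate, relaxed molecules of the two sides; the two levels differ in how the energy is computed, not in the structures: the geometries are those of B3LYP-D3(BJ)/def2-SVP; all energies are electronic energies in the gas phase. This step's reaction energy reads -33.7 kcal/mol at M06-2X/def2-TZVP and -36.9 kcal/mol at ωB97M-V/def2-TZVP; the shift is -3.2 kcal/mol. For this class (31 counted steps), the median shift is -3.2 kcal/mol, with eight of ten between -4.2 kcal/mol and -2.4 kcal/mol; among those counted, this step lies inside that span. With a further step of this class in hand, the estimate of the reaction energy at ωB97M-V/def2-TZVP is the value at M06-2X/def2-TZVP less 3.2 kcal/mol, with a margin of 1.0 kcal/mol, as far as that span reaches from the median; the margin tells how well the one level can stand in for the other in this class, not how accurate either is. On this step -33.7 kcal/mol less 3.2 kcal/mol gives -36.9 kcal/mol, which is the value computed at ωB97M-V/def2-TZVP to the tenth; taken over unchanged, the value at M06-2X/def2-TZVP would lie 3.2 kcal/mol from the one at ωB97M-V/def2-TZVP.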